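I start with the ring of atoms in which the bonds change, and to name those atoms I write out the step: `Cl[C:1]([CH:7]=[CH2:5])=[CH2:4].Brc1ccc(C[CH:2]=[O:8])cc1>>Cl[C:1]1=[CH:7][CH2:5][C@@H:2](Cc2ccc(Br)cc2)[O:8][CH2:4]1`. I read the left side. C1 carries the chlorine. C1 is bonded to C4, a methylene end, and to C7. C7 is bonded to C5, the other methylene end. On the second molecule, C2 is the carbonyl carbon and O8 its oxygen, and C2 carries the bromophenylmethyl group. I walk round the reacting atoms: C4, C1, C7, C5, C2, O8, and back to C4. At the saddle point these form a ring of six atoms, and the shape is endo.

Now I commit to the bonds. Two bonds form: C5-C2 and C4-O8. C2-O8 drops to a single bond. C1-C4 drops to a single bond. C5-C7 drops to a single bond. C7-C1 rises to a double bond. The chlorine stays on C1 throughout.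

The step drawn here, read from left to right, is a hetero-Diels-Alder reaction of a diene with a heterodienophile.

The saddle point and the minima on both sides were optimised at B3LYP-D3(BJ)/def2-SVP. Every other level here is a single point on those geometries. I have three questions. How high is the barrier at each level? What reaction energy belongs to each level? How far does each level stand from the level of the geometry?

One convention comes before any energy: what follows is electronic energy at B3LYP-D3(BJ)/def2-SVP in the gas phase, with each barrier counted from the separated molecules, wherever nothing else is named.

The climb to the saddle point comes out as a 17.7 kcal/mol barrier at B3LYP-D3(BJ)/def2-SVP in the gas phase, in electronic energy, above the separated molecules. I go on one functional after another, one basis set after another. The opening single point gives a 29.2 kcal/mol barrier at B3LYP/6-31G(d)//B3LYP-D3(BJ)/def2-SVP in the gas phase, in electronic energy, above the separated molecules. Next comes a 30.0 kcal/mol barrier at B3LYP/def2-SVP//B3LYP-D3(BJ)/def2-SVP in the gas phase, in electronic energy, above the separated molecules. I note a 22.2 kcal/mol barrier at B3LYP-D3(BJ)/def2-TZVP//B3LYP-D3(BJ)/def2-SVP in the gas phase, in electronic energy, above the separated molecules. With the next functional I write down a 21.8 kcal/mol barrier at ωB97X-D/def2-SVP//B3LYP-D3(BJ)/def2-SVP in the gas phase, in electronic energy, above the separated molecules. Its companion entry is a 25.8 kcal/mol barrier at ωB97X-D/def2-TZVP//B3LYP-D3(BJ)/def2-SVP in the gas phase, in electronic energy, above the separated molecules.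

Now the reaction energies, in the same order. The two separate reactants and the product stand apart by a -29.2 kcal/mol reaction energy at B3LYP-D3(BJ)/def2-SVP in the gas phase, in electronic energy, between the separate, relaxed molecules of the two sides. The opening single point yields a -23.8 kcal/mol reaction energy at B3LYP/6-31G(d)//B3LYP-D3(BJ)/def2-SVP in the gas phase, in electronic energy, between the separate, relaxed molecules of the two sides. I put down a -23.2 kcal/mol reaction energy at B3LYP/def2-SVP//B3LYP-D3(BJ)/def2-SVP in the gas phase, in electronic energy, between the separate, relaxed molecules of the two sides. The entry after that is a -22.6 kcal/mol reaction energy at B3LYP-D3(BJ)/def2-TZVP//B3LYP-D3(BJ)/def2-SVP in the gas phase, in electronic energy, between the separate, relaxed molecules of the two sides. The next functional brings a -34.8 kcal/mol reaction energy at ωB97X-D/def2-SVP//B3LYP-D3(BJ)/def2-SVP in the gas phase, in electronic energy, between the separate, relaxed molecules of the two sides. I close this list with a -28.9 kcal/mol reaction energy at ωB97X-D/def2-TZVP//B3LYP-D3(BJ)/def2-SVP in the gas phase, in electronic energy, between the separate, relaxed molecules of the two sides.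

Now the shifts of the barrier, each against the level of the geometry. Taking the levels in my order, in electronic energy in the gas phase, the change from B3LYP-D3(BJ)/def2-SVP to B3LYP/6-31G(d)//B3LYP-D3(BJ)/def2-SVP raises the barrier, counted from the separated molecules, by 11.5 kcal/mol. What does the dispersion term do on this saddle point? At B3LYP-D3(BJ)/def2-SVP, in electronic energy, the D3(BJ) dispersion term lowers the barrier, counted from the separated molecules, by 12.3 kcal/mol. I move to the next basis set, and in electronic energy in the gas phase, the change from B3LYP-D3(BJ)/def2-SVP to B3LYP-D3(BJ)/def2-TZVP//B3LYP-D3(BJ)/def2-SVP raises the barrier, counted from the separated molecules, by 4.5 kcal/mol. I turn to the next functional, and in electronic energy in the gas phase, the change from B3LYP-D3(BJ)/def2-SVP to ωB97X-D/def2-SVP//B3LYP-D3(BJ)/def2-SVP raises the barrier, counted from the separated molecules, by 4.1 kcal/mol. One entry remains, and in electronic energy in the gas phase, the change from B3LYP-D3(BJ)/def2-SVP to ωB97X-D/def2-TZVP//B3LYP-D3(BJ)/def2-SVP raises the barrier, counted from the separated molecules, by 8.1 kcal/mol.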